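From `[F:9][C:5][F:4].c1ccc(O[C:3]#[C:6]c2ccccc2)cc1>>c1ccc(O[C:3]2=[C:6](c3ccccc3)[C@@:5]2([F:9])[F:4])cc1`, the bonds that have to be made are C5-C3 and C5-C6, and the drawing marks no bond as broken. The step drawn here, read from left to right, is an addition of a singlet carbene to an alkyne (a cyclopropene forms).

The left side holds two molecules. The carbene `[F:9][C:5][F:4]` is a single carbon, C5, carrying two fluorine atoms, F9 and F4, and bonded to nothing else. The alkyne `[C:3](#[C:6]c1ccccc1)Oc1ccccc1` has its triple bond between C3 and C6. C3 carries an oxygen atom, and that oxygen carries a phenyl ring, which makes this end of the alkyne a phenyl ether. C6 carries a second phenyl ring directly, through a carbon-carbon bond. Neither alkyne carbon bears a hydrogen.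

The right side holds one molecule, `[F:9][C:5]1([F:4])[C:3](Oc2ccccc2)=[C:6]1c1ccccc1`. It is a cyclopropene: a ring of three carbons with one double bond in it. The ring atoms are C3, C6 and C5, and the two new single bonds, C5-C3 and C5-C6, meet at C5. The triple bond of the alkyne is gone, and C3-C6 is drawn as the double bond of the ring. C5, bonded to two atoms on the left, has four neighbours on the right: C3, C6, F9 and F4. The oxygen on C3 and the phenyl ring on C6 are now attached to the two doubly bonded ring carbons.

The energies are electronic, in the gas phase; reaction energies are differences between the separate, relaxed molecules of the two sides; only the level of the energy changes: the geometries are those of B3LYP-D3(BJ)/def2-SVP. This step's reaction energy is -64.6 kcal/mol at B3LYP-D3(BJ)/def2-SVP and -57.7 kcal/mol at B3LYP-D3(BJ)/def2-TZVP: a shift of +6.9 kcal/mol. In this class, with 239 steps counted, the median shift is +8.1 kcal/mol and eight of ten fall between +6.8 kcal/mol and +9.2 kcal/mol; this step is among those counted and lies inside that span. On a further step of the class, its reaction energy at B3LYP-D3(BJ)/def2-SVP plus 8.1 kcal/mol stands for the one at B3LYP-D3(BJ)/def2-TZVP, allowing 1.3 kcal/mol, that span's farthest reach from its median; that margin is on the change of level alone. This step by the rule: -64.6 kcal/mol plus 8.1 kcal/mol comes to -56.5 kcal/mol; the value computed at B3LYP-D3(BJ)/def2-TZVP is -57.7 kcal/mol, 1.2 kcal/mol away, inside the margin.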